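The bonds to make and break are read off this drawing, `N#C[C:9](=[CH2:5])[CH-:3][N+:2]#[C:4]c1ccc(Cl)cc1>>N#C[C:9]1=[CH:3][N:2]=[C:4](c2ccc(Cl)cc2)[CH2:5]1`: C4-C5 is the one bond to make, joining the carbon that bears the aryl ring to the methylene end, and every other change is one of bond order between atoms already joined.

As drawn, from left to right, this step is a 1,5-electrocyclisation of a C-vinyl nitrile ylide.

On the left stands `[CH2:5]=[C:9](C#N)[CH-:3][N+:2]#[C:4]c1ccc(Cl)cc1`, an open chain with formal charges: plus on N2, minus on C3. C3 holds one hydrogen and links N2 to C9. N2 is triply bonded to C4, and C4 carries the para-chlorophenyl ring. C9 carries the cyano group and is doubly bonded to C5, which has two hydrogens. On the right stands `N#C[C:9]1=[CH:3][N:2]=[C:4](c2ccc(Cl)cc2)[CH2:5]1`, a neutral molecule built on a five-membered ring of four carbons and one nitrogen. Its ring runs from C9 through C3, N2, C4 and C5 and back to C9. The new bond C4-C5 closes that ring, and no bond is lost outright. C9-C5 drops to a single bond. C3-C9 rises to a double bond. C4-N2, triple on the left, is double on the right.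

The energies are electronic, in the gas phase; the geometries come from B3LYP-D3(BJ)/def2-SVP and stay the same at both levels; reaction energies are differences between the reactant and the product, each at its lowest located minimum. From M06-2X/def2-TZVP to ωB97M-V/def2-TZVP this step's reaction energy goes from -50.2 kcal/mol to -53.6 kcal/mol: the reaction energy shifts by -3.4 kcal/mol. In this class, with 145 steps counted, the same change of level shifts the reaction energy by -3.9 kcal/mol in the median, by -4.3 kcal/mol to -3.1 kcal/mol in eight of ten; among those counted, this step lies inside that span. As to a further step of the class, the estimate of the reaction energy at ωB97M-V/def2-TZVP is the value at M06-2X/def2-TZVP less 3.9 kcal/mol, allowing 0.8 kcal/mol, as far as that span reaches from the median; what the margin covers is the shift's spread among the counted steps, not the error of either level. On this step: -50.2 kcal/mol less 3.9 kcal/mol gives -54.1 kcal/mol, against -53.6 kcal/mol at ωB97M-V/def2-TZVP, a gap of 0.5 kcal/mol, inside the margin; the rule aside, 3.4 kcal/mol separates the value at M06-2X/def2-TZVP from the value at ωB97M-V/def2-TZVP.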